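Let us put on the board what the forecaster could see, and what not. It had the two drawn structures, the list of bonds that change, the method and the medium; it had no energy, no length and no bond order. The reactant is `C/[C:7](N)=[N:6]/O[CH:3]=[O:2]` and the product is `C[C@:7]1(N)[O:2][C@H:3]2O[N:6]21`. Reading the drawings, C3-N6 forms and C7-O2 forms, while C3-O2 drops to a single bond and C7-N6 drops to a single bond. One oxygen atom links N6 and C3 in the reactant. In the product that oxygen, N6 and C3 make a three-membered ring, and C7, O2, C3 and N6 make a four-membered ring next to it, the two rings sharing one edge.

From this the forecaster reasoned that a product of two such small rings would lie high above the reactant. It reasoned that the conjugation of both unsaturated units would be given up as well. A step of that kind should, in the forecaster's view, have its saddle point well toward the product side. The forecaster thought of N6 as the attacking end and of C3 as the carbon that would receive it. It reasoned that the linking oxygen would keep these two atoms close from the start. The oxygen O2 was expected to swing onto C7 only with delay, so that this contact should be the longer of the two. For the barrier the forecaster argued that a four-centre closure giving two small rings should cost a great deal.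

Now we turn to the optimised saddle point, where the reacting atoms form a ring of four. We begin with the nitrogen end, where the calculation finds a C3-N6 distance of 1.46 Å at the transition state. The forecast of 1.75 Å for C3-N6 is 0.29 Å longer than the calculated value. At the oxygen end the same structure has a C7-O2 distance of 2.02 Å. On this second contact, the forecast of 2.00 Å for C7-O2 is 0.02 Å shorter than the calculated value and counts as a hit.

Next we ask how far each bond has come, and for that we need a convention: by bond order is meant the Wiberg bond order in the IAO basis, by charge the IAO charge. On that scale C3-N6 has made 89% of its change in bond order at the transition state, and C7-O2 has made 39% of its change in bond order. The motion across the saddle point has a single imaginary frequency of 360i cm-1, and of the stretching of the two forming bonds in the imaginary mode, C7-O2 makes up 98%. Pooling both contacts, on average the two forming bonds stand at 64% of their change in bond order at the transition state. As to where the saddle point lies on the path, the blind forecast that the transition state would be late holds: this is a late transition state.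

What remains is the height of the climb. A word on bookkeeping before it: what follows is electronic energy at B3LYP-D3(BJ)/def2-SVP in the gas phase wherever nothing else is named, with each barrier counted from the minimum at the reactant end of the path. The two minima are separated by a 48.4 kcal/mol reaction energy in electronic energy between the minima at the two ends of the path at B3LYP-D3(BJ)/def2-SVP in the gas phase. For the climb itself we arrive at a 55.9 kcal/mol barrier in electronic energy above the minimum at the reactant end of the path at B3LYP-D3(BJ)/def2-SVP in the gas phase. Set against that value, the blind forecast of 52.0 kcal/mol for the barrier in electronic energy above the minimum at the reactant end of the path at B3LYP-D3(BJ)/def2-SVP in the gas phase lies 3.9 kcal/mol under the calculated value. With the geometries unchanged, a better level, ωB97M-V/def2-TZVP, gives this step a reaction energy of +40.8 kcal/mol. ωB97M-V/def2-TZVP also gives this step a barrier of 51.7 kcal/mol, though there it is not clearly the better level.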